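`C[C:10]1=[C:4](c2cccc(C(F)(F)F)c2)[O:1][C:2](=[O:3])[C:7]1=[O:9]`

Two bonds have to be broken in this reaction, O1-C2 and C2-C7, and no pair of separate atoms has to be joined: `C[C:10]1=[C:4](c2cccc(C(F)(F)F)c2)[O:1][C:2](=[O:3])[C:7]1=[O:9]>>C[C:10]([C:4](c1cccc(C(F)(F)F)c1)=[O:1])=[C:7]=[O:9].[C-:2]#[O+:3]`. As drawn, from left to right, this step is a loss of carbon monoxide from a furan-2,3-dione to an alpha-oxoketene.

The reactant is a five-membered ring of O1, C2, C7, C10 and C4: one ring oxygen and four ring carbons. C2 is a carbonyl carbon with O3 double-bonded to it, and it is joined to the ring oxygen O1 on one side and to C7 on the other. C7 is a second carbonyl carbon with O9 double-bonded to it, so the two carbonyl groups stand on neighbouring ring atoms. The one carbon-carbon double bond of the ring runs between C10 and C4. C10 carries a methyl group, and C4 carries O1 and a phenyl ring with a trifluoromethyl group at the meta position.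

Cutting O1-C2 and C2-C7 frees C2 and O3 as a separate molecule of carbon monoxide, and the C2-O3 bond rises to a triple bond. What remains opens into a chain. O1-C4 rises to a double bond, which makes C4 a ketone carbon that still bears the aryl ring. C10-C4 drops to a single bond. C7-C10 rises to a double bond, and C7, still bearing O9, becomes the middle carbon of a ketene, with C10 holding the methyl group and the ketone carbon C4.

Geometries from B3LYP-D3(BJ)/def2-SVP; on them electronic energies in the gas phase, barriers from the reactant at its lowest located minimum. At B3LYP-D3(BJ)/def2-SVP this step's barrier is 35.2 kcal/mol, at B3LYP-D3(BJ)/def2-TZVP 30.7 kcal/mol: a move by -4.5 kcal/mol. The class's own record, 219 steps computed alike: a median move of -3.4 kcal/mol, eight of ten from -4.3 kcal/mol to -2.9 kcal/mol: this step lies under the lower end of that span. In eight of ten or more of these steps the class's median, added to the barrier at B3LYP-D3(BJ)/def2-SVP, gave the barrier at B3LYP-D3(BJ)/def2-TZVP to within 0.9 kcal/mol: on a next step of the class computed alike allow for that much. This step's own sum, 31.8 kcal/mol, misses its barrier at B3LYP-D3(BJ)/def2-TZVP by 1.1 kcal/mol: more than the allowance.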